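How far does the barrier of the step `[H]/N=C(/N)[N+:4](N)([O-:5])[CH2:9]C>>[H]/N=C(/N)[N:4](N)[O:5][CH2:9]C` differ between two kinds of calculation on one set of geometries, and what may be allowed for on a next step of its class?

The steps classed with this one are steps that start from one molecule, taken from a public data set and computed anew; they share one pattern of bonds with it: a carbon-oxygen bond forms and a carbon-nitrogen bond breaks. The class takes in which changing bonds share an atom and leaves out all else in a structure; in size the members go up to 10 non-hydrogen atoms.

N4 carries a formal positive charge and four substituents: O5, an amino group, the ethyl group through its methylene carbon C9, and a carbon that bears an imine nitrogen with its hydrogen and a second amino group. O5 is bonded to N4 alone and carries a formal negative charge. C9 bears two hydrogens and the methyl carbon of the ethyl group. The reactant is one neutral molecule overall, with its two opposite charges on neighbouring atoms. The step takes the ethyl group from N4 to O5 within this one molecule. C9-N4 breaks, and C9-O5 forms in the same step. C9 is the atom that the two changing bonds share, and its partners N4 and O5 are bonded to each other. In the product the new bond is C9-O5: O5 now bears the ethyl group as well as N4, and N4, with three substituents, is neutral.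

Barriers from the minimum at the reactant end of the path, in electronic energy, in the gas phase, on geometries optimised at B3LYP-D3(BJ)/def2-SVP. The barrier of this step: 57.8 kcal/mol at B3LYP/def2-SVP; 58.5 kcal/mol at B3LYP-D3(BJ)/def2-SVP; the move, +0.7 kcal/mol. Eight of ten of the 145 steps of its class computed alike show a move between +0.2 kcal/mol and +1.2 kcal/mol, with a median of +0.8 kcal/mol: this step lies inside that span. For a next step of this class computed alike, add the class's median to its barrier at B3LYP/def2-SVP and allow 0.6 kcal/mol either way for the barrier at B3LYP-D3(BJ)/def2-SVP: the sum lay that near in eight of ten or more of the steps counted. With nothing added this step's barrier at B3LYP/def2-SVP lies 0.7 kcal/mol from the one at B3LYP-D3(BJ)/def2-SVP; the class's median brings it to 58.6 kcal/mol, which is 0.1 kcal/mol off: within the allowance. This step belongs to the 145 steps counted.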